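Notes to self on a four-centre fragmentation. What the forecaster could see: the drawn structures, the list of bonds that change, the level and the medium. What it could not see: any number from the calculation.

The step as drawn is `[H]/N=[C:2](\[C:1](=O)O)[NH:7]C(=O)O>>O=[CH:1]O.N=[C:2]=[N:7]C(=O)O`. In the reactant `[H]/N=[C:2](\[C:1](=O)O)[NH:7]C(=O)O`, C1 is the carbon of a carboxyl group and sits on C2. C2 also carries an imine nitrogen and N7. N7 bears H7 and a second carboxyl group. Between reactant and products, C1-C2 breaks, N7-H7 breaks and C1-H7 forms. The products are `O=[CH:1]O` and `N=[C:2]=[N:7]C(=O)O`. The reacting atoms C1, C2, N7 and H7 make a ring of four atoms at the transition state.

Now the forecast. The forecaster reasoned that a hydrogen shift inside so small a ring would be intrinsically costly. It reasoned that the overlap would be poor, and that a carbon-carbon bond between two trigonal carbons would have to give with no nucleophile to help. The forecaster thought the amidine framework should ease this, since the imine nitrogen and the emerging cumulated double bond would stabilise the electron deficiency developing at C2. It thought the carboxyl group on N7 would make H7 more acidic, and, mistakenly, that C1 would be electrophilic enough to take up the hydrogen, when an acidic hydrogen is in fact taken up by a basic centre, not an electrophilic one. Against that, the forecaster argued that the same carboxyl group would weaken N7 as a donor. It therefore expected a barrier typical of unassisted four-centre eliminations, somewhat tempered by the amidine. For the geometry it expected C1-C2 to be clearly stretched, and it pictured H7 roughly between N7 and C1. The forecaster concluded that the transition state would be central.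

Next, the saddle point itself, geometry before anything else. The calculation gives C1-H7 at 1.52 Å and N7-H7 at 1.23 Å and C1-C2 at 2.27 Å at the transition state. A word on definitions for what follows: charges are IAO charges and bond orders are Wiberg bond orders in the IAO basis, at B3LYP-D3(BJ)/def2-SVP on the data set's geometries. On the carbon-carbon bond, C1-C2 has made 76% of its change in bond order at the transition state. On the two bonds to hydrogen, N7-H7 has made 49% of its change in bond order, and C1-H7 has made 35% of its change in bond order. Comparing the carbon-carbon bond with each of them: C1-C2 is further along than N7-H7 at the transition state, and at the transition state, C1-H7 is less advanced than C1-C2. As an average, the three forming and breaking bonds have made 53% of their change in bond order on average at the transition state. The calculation also gives an N7-C2 bond order of 1.45, alongside a synchronicity of 0.79 at the transition state. For the charges in the ring I note 0.29 e on H7 at the transition state and 0.23 e on C1.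

Now the energies, and the convention for them: what follows is electronic energy at B3LYP-D3/TZVP in the gas phase wherever nothing else is named, with each barrier counted from the reactant as the data set optimised it on its own. The RGD1 data set reports no path followed from this saddle point at a DFT level; it assigned the saddle point to this reaction with a trained classifier; the energies, at B3LYP-D3/TZVP, are the set's own, and the bond orders and charges are ours, at B3LYP-D3(BJ)/def2-SVP on the set's geometries. For the forward direction the calculation gives a 100.6 kcal/mol barrier in electronic energy at B3LYP-D3/TZVP in the gas phase (above the reactant as the data set optimised it on its own). The two sides differ by a reaction energy in electronic energy at B3LYP-D3/TZVP in the gas phase (between the molecules of the two sides, each as the data set optimised it on its own) that comes to 31.6 kcal/mol. For the way back the calculation gives a 69.0 kcal/mol reverse barrier in electronic energy at B3LYP-D3/TZVP in the gas phase (above the separate products, each as the data set optimised it on its own).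

Verdicts, item by item. On the look of the saddle point: the blind forecast that the transition state would be central holds: the saddle point is central. On the new bond to hydrogen: the blind forecast of 1.45 Å for C1-H7 at the transition state was 0.07 Å too short, which counts as a hit. On the carbon-carbon distance: the forecast of 2.05 Å for C1-C2 was 0.22 Å too short. On the height: the blind forecast of 52.0 kcal/mol for the barrier in electronic energy at B3LYP-D3/TZVP in the gas phase (above the reactant as the data set optimised it on its own) was 48.6 kcal/mol too low.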